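Take the reaction `C/[N:2]=[C:9](\C)[C:7](O)=[C:1]=O>>C[N:2]1[C:1](=O)[C:7](O)=[C:9]1C` and start with what you can read off it. N2 carries a methyl group and is doubly bonded to C9. C9 carries another methyl group and is singly bonded to C7. C7 carries a hydroxyl group and is doubly bonded to C1, and C1 is doubly bonded to an oxygen. C7, C1 and that oxygen form a ketene unit. Steps of two public data sets, computed anew, with the same pattern of forming, breaking and order-changing bonds between the same elements make up its class.

So what do you have in front of you? An open chain, an imine joined to a ketene, and four reacting atoms in a row along it: N2, C9, C7, C1. Which of these are still apart? N2 and C1 are the two ends of that row, and they are the pair that the step joins. The new N2-C1 bond forms, and it is the one new bond between atoms in this step. Does any bond break? None does, and no hydrogen changes its place. What happens to the three bonds of the row? C7-C1 drops to a single bond. C7-C9 rises to a double bond. C9-N2 drops to a single bond. Is anything lost from the molecule? Nothing is: the two structures are isomers.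

At the saddle point the reacting atoms form a ring of four atoms. What is new in the product is a four-membered ring of N2, C1, C7 and C9, with an amide link between N2 and C1. N2 now bears three carbons, C1 is a carbonyl carbon in the ring, and C7 with its hydroxyl group and C9 with its methyl group share the ring's double bond.

Counted from the minimum at the reactant end of the path: electronic energies, gas phase, geometries from B3LYP-D3(BJ)/def2-SVP throughout. This step's barrier reads 8.9 kcal/mol at B3LYP/def2-SVP and 9.1 kcal/mol at B3LYP-D3(BJ)/def2-SVP, a move by +0.2 kcal/mol. Of its class 261 steps are computed alike: for them that move has a median of -0.1 kcal/mol, and eight of ten lie between -0.7 kcal/mol and +0.4 kcal/mol: this step lies inside that span. Between B3LYP/def2-SVP and B3LYP-D3(BJ)/def2-SVP the class's median move is small, -0.1 kcal/mol: on a next step of this class computed alike it is the allowance that counts: 0.6 kcal/mol around the barrier at B3LYP/def2-SVP with the median added, as in eight of ten or more of these steps. On this step itself 8.9 kcal/mol with the median added gives 8.8 kcal/mol, 0.3 kcal/mol from the 9.1 kcal/mol at B3LYP-D3(BJ)/def2-SVP: within that allowance; taken as it is, the barrier at B3LYP/def2-SVP misses that at B3LYP-D3(BJ)/def2-SVP by 0.2 kcal/mol; this step is itself among the 261 steps counted.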